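`Fc1cccc(C2([S@@H+:9][SiH2-:6])CC2)c1>>Fc1cccc(C2([S:9][SiH3:6])CC2)c1`

`CC(C)(C)C1([S@@H+:9][SiH2-:6])CC1>>CC(C)(C)C1([S:9][SiH3:6])CC1`

One class holds both reactions shown: taken from left to right as drawn, either one is a shift of a hydrogen from sulfur to silicon in the Lewis adduct of a silylene with a single thiol molecule, the second half of the insertion into the S-H bond, computed in the gas phase.

The 3-fluorophenyl member and the tert-butyl member share a three-membered carbon ring, in which one ring carbon is bonded to the sulfur atom S9, and S9 is bonded to the silicon atom Si6. On the left-hand side of each reaction stands the adduct: S9 carries H9 and a formal positive charge, while Si6 carries two hydrogens and a formal negative charge. On the right-hand side stands a neutral molecule: S9 carries no hydrogen, and Si6 carries three hydrogens, one of them the former H9. In both members, the right-hand side has the new bond Si6-H9, and the bond S9-H9 is lost. The one group changed is the 3-fluorophenyl group in the 3-fluorophenyl member and the tert-butyl group in the tert-butyl member. On both sides of each reaction, this group is bonded to the ring carbon that carries S9. It therefore stands on neither S9 nor Si6: the ring carbon lies between the group and S9, and S9 lies between that ring carbon and Si6.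

Either member's reaction energy is a difference between the reactant and the product, each at its lowest located minimum: right-hand side less left-hand side; structures are not part of the comparison: reactants and products are those optimised at B3LYP-D3(BJ)/def2-SVP for both levels; two reaction energies within 1.0 kcal/mol of each other are too close to call; otherwise the more negative one is named as the lower; what is compared throughout is the electronic reaction energy in the gas phase. At B3LYP-D3(BJ)/def2-SVP the 3-fluorophenyl member shows a reaction energy of -44.4 kcal/mol, the tert-butyl member one of -42.0 kcal/mol; the difference comes to 2.4 kcal/mol, and the lower value belongs to the 3-fluorophenyl member. The reaction energies at ωB97M-V/def2-TZVP are -45.5 kcal/mol (the 3-fluorophenyl member) and -43.4 kcal/mol (the tert-butyl member): the 3-fluorophenyl member is lower in reaction energy by 2.1 kcal/mol. The tert-butyl member's reaction energy less the 3-fluorophenyl member's equals the energy of an exchange on paper, in which the tert-butyl member's reaction runs forwards and the 3-fluorophenyl member's backwards. Between B3LYP-D3(BJ)/def2-SVP and ωB97M-V/def2-TZVP the shifts in reaction energy are -1.1 kcal/mol for the 3-fluorophenyl member, -1.4 kcal/mol for the tert-butyl member; the difference reads +2.4 kcal/mol at B3LYP-D3(BJ)/def2-SVP and +2.1 kcal/mol at ωB97M-V/def2-TZVP and so changes by 0.3 kcal/mol. From 117 reactions of this class 123 pairs were formed and counted: 0.4 kcal/mol is the median size of a difference's change, 1.4 kcal/mol that of a reaction energy's shift; in eight pairs out of ten the change is 0.7 kcal/mol or less; 60 pairs can be ranked at B3LYP-D3(BJ)/def2-SVP, and at ωB97M-V/def2-TZVP the ranking is unchanged in 49, reversed in none and lost, as too close, in 11; the pairs counted for the class include this pair. Given a further pair from this class, take the difference as it stands at B3LYP-D3(BJ)/def2-SVP and use that value at ωB97M-V/def2-TZVP: eight pairs out of ten stay within 0.7 kcal/mol; the ranking is kept in 49 of 60 ranked pairs; a difference changes by 0.4 kcal/mol in the median, a reaction energy on its own shifts by 1.4 kcal/mol: at least twice as much; whether either level is right in itself, these counts do not say. In this pair the difference changes by 0.3 kcal/mol, within the rule's 0.7 kcal/mol; the 3-fluorophenyl member stays the lower member, at B3LYP-D3(BJ)/def2-SVP and at ωB97M-V/def2-TZVP.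

How often such an estimate holds was counted on some computed cases of the class; for further cases it may hold less often.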